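Student: For this step, `NC(=O)/[C:5](=[CH:9]\CCCC[CH:2]=[CH2:4])[CH:8]=[CH2:6]>>NC(=O)[C:5]1=[CH:8][CH2:6][CH2:4][C@@H:2]2CCCC[C@H:9]21`, how high is the barrier, and what does the transition state look like?

Tutor: The forecaster pictured the chain C6, C8, C5, C9 as the diene and the terminal alkene at C2 and C4 as its partner. As drawn, from left to right, this step is an intramolecular Diels-Alder reaction. Let us read the drawing slowly, since everything starts there. A tether of four carbons joins C9 to C2, and the amide group sits on C5. Two bonds form, C9-C2 and C6-C4. In the same step C5-C8 rises to a double bond, while C9-C5, C8-C6 and C2-C4 each drop to a single bond. The product `NC(=O)C1=CCC[C@@H]2CCCC[C@@H]12` holds two fused six-membered rings. The path we are asking about is the trans one.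

Now follow the reasoning as it ran with no number at hand. The forecaster judged the alkene to be unactivated. It reasoned that the amide on the diene would give little electronic matching with so plain a partner. The forecaster expected the tether to carry the closure with no electronic help. The forecaster inferred a barrier above that of an activated intermolecular case.

Then it turned to the two new bonds, which it expected to be unequal. The forecaster reasoned that the tether would force C2 close to C9. C9-C2 should be the shorter bond, with C2 as the more substituted alkene carbon. C6-C4 should stay the longer one, joining two unsubstituted termini. The forecaster judged that both bonds would be clearly engaged yet still beyond their final lengths. It concluded that the transition state would be central.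

Now we can open the calculation, and the setting comes before any energy: the setting, unless another is named: electronic energy, ωB97M-V/def2-TZVP//B3LYP-D3(BJ)/def2-SVP, the gas phase, with a barrier measured from the reactant at its lowest located minimum. Let us take the surroundings of the molecule as a preliminary. Going from the gas phase to the SMD (solvation model based on density) continuum model of acetonitrile at B3LYP-D3(BJ)/def2-SVP, in electronic energy, moves the barrier, counted from the reactant at its lowest located minimum, by 0.7 kcal/mol: the two values count as about the same. The nonpolar medium comes next in the same way: going from the gas phase to the SMD (solvation model based on density) continuum model of toluene at B3LYP-D3(BJ)/def2-SVP, in electronic energy, moves the barrier, counted from the reactant at its lowest located minimum, by 0.3 kcal/mol: the two values count as about the same. Back in the gas phase, you asked how high the climb is. In the calculation, keeping the structures of the saddle point and of the minima on both sides as B3LYP-D3(BJ)/def2-SVP gave them, the barrier in electronic energy above the reactant at its lowest located minimum in the gas phase is 21.9 kcal/mol at B3LYP-D3(BJ)/def2-SVP, 24.6 kcal/mol at M06-2X/6-311+G(d,p), 25.6 kcal/mol at M06-2X/def2-TZVP, 21.0 kcal/mol at PBE0-D3(BJ)/def2-TZVP and 26.4 kcal/mol at ωB97M-V/def2-TZVP. The blind forecast of 27.0 kcal/mol for the barrier in electronic energy above the reactant at its lowest located minimum at ωB97M-V/def2-TZVP//B3LYP-D3(BJ)/def2-SVP in the gas phase was 0.6 kcal/mol too high, which counts as a hit. The whole step, from one end to the other, comes with a -46.6 kcal/mol reaction energy between the reactant and the product, each at its lowest located minimum, in electronic energy at ωB97M-V/def2-TZVP//B3LYP-D3(BJ)/def2-SVP in the gas phase.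

Next, the geometry of the saddle point, one new bond at a time. The optimised structure has C9-C2 measuring 2.30 Å at the transition state. For this bond, the forecast of 2.15 Å for C9-C2 was 0.15 Å too short, which counts as a hit. The partner bond comes out with C6-C4 measuring 2.22 Å. The forecast of 2.40 Å for C6-C4 was 0.18 Å too long. Set side by side, C6-C4 at the transition state, 2.22 Å, is shorter than C9-C2, 2.30 Å. The forecast that C9-C2 would be the shorter bond does not hold. For scale, the finished ring has C9-C2 measuring 1.54 Å at the product end of the path and C6-C4 measuring 1.53 Å.

Lengths alone leave your second question open, so we also need bond orders, and here the charges are IAO charges and the bond orders are of Wiberg's kind, in the IAO basis, at B3LYP-D3(BJ)/def2-SVP. The saddle point carries C9-C2 with a bond order of 0.33 at the transition state and C6-C4 with a bond order of 0.37. The old framework appears with C5-C8 with a bond order of 1.32, C9-C5 with a bond order of 1.45 and C8-C6 with a bond order of 1.53. The alkene partner shows C2-C4 with a bond order of 1.53. C9-C2 has covered 33% of the way to its product bond order, and C6-C4 has covered 37% of the way to its product bond order. On average the two forming bonds stand at 35% of their change in bond order. C6-C4 and C9-C2 are about equally far along at the transition state, and the step has a synchronicity of 0.95 at the transition state. The path runs in one stage. That brings us to the look of the transition state: the blind forecast that the transition state would be central does not hold: the saddle point is early.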